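In `CCC[CH2:5][OH:9].CC(C)[N:4]=[CH2:3]>>CCC[CH:5]=[O:9].CC(C)[NH:4][CH3:3]`, a propyl chain sits on C5, the carbon that carries O9, with H5 on C5 and H9 on O9; in the other molecule, an isopropyl group sits on N4, and C3, joined to N4 by a double bond, is a methylene end. As drawn, from left to right, this step is an uncatalysed transfer of two hydrogens from an alcohol to an imine. On the left stand the alcohol `CCC[CH2:5][OH:9]` and the imine `[CH2:3]=[N:4]C(C)C`. On the right stand the aldehyde `CCC[CH:5]=[O:9]`, butanal, and the amine `[CH3:3][NH:4]C(C)C`, whose nitrogen N4 bears a methyl group, the isopropyl group and the former H9. H5 passes from C5 to C3: H5-C5 breaks and H5-C3 forms. H9 passes from O9 to N4: O9-H9 breaks and H9-N4 forms. C5-O9 rises to a double bond, and O9 is then the carbonyl oxygen of the aldehyde, with C5, now bearing one hydrogen, as its carbonyl carbon. C3-N4 drops to a single bond, and C3, with the former H5 beside its two drawn hydrogens, is the carbon of the methyl group on N4. Both levels are run on one set of geometries, from B3LYP-D3(BJ)/def2-SVP; a reaction energy is the difference between the separate, relaxed molecules of the two sides; the comparison is of electronic energies in the gas phase. The reaction energy of this step is -9.5 kcal/mol at B3LYP-D3(BJ)/def2-SVP, -8.1 kcal/mol at ωB97M-V/def2-TZVP; the shift is +1.4 kcal/mol. Among the 168 steps counted for this class, the same change of level shifts the reaction energy by +1.7 kcal/mol in the median, by +0.2 kcal/mol to +2.8 kcal/mol in eight of ten; this step is among those counted and lies inside that span. For a further step in this class, add 1.7 kcal/mol to the value at B3LYP-D3(BJ)/def2-SVP, and the result estimates that step's reaction energy at ωB97M-V/def2-TZVP, with a margin of 1.5 kcal/mol (how far that span reaches from its median); it is the shift's spread that the margin measures: how near either level comes to the true value is another matter. Worked on this step, -9.5 kcal/mol plus 1.7 kcal/mol makes -7.8 kcal/mol; at ωB97M-V/def2-TZVP the calculation gives -8.1 kcal/mol, a gap of 0.3 kcal/mol, inside the margin.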